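The question is which bonds change in the reaction `COC/[C:5]([C:7](C(F)(F)F)=[O:4])=[C:9](\C)[O:2][C:3](C)=O>>COC/[C:5](=[C:7](\C(F)(F)F)[O:4][C:3](C)=O)[C:9](C)=[O:2]`, and how high the barrier of this step is. The groups on and next to the reacting atoms can be read off the reactant. C9 carries a methyl group and O2, and O2 carries the acetyl carbon C3, which bears a methyl group and a carbonyl oxygen of its own. C7 carries a trifluoromethyl group and is the carbonyl carbon of a ketone, with O4 as its oxygen. C5 stands between C7 and C9, carries a methoxymethyl group and shares a carbon-carbon double bond with C9. The step drawn here, read from left to right, is a 1,5-shift of an acyl group between the two oxygens of an enol ester of a 1,3-dicarbonyl compound. The two oxygens of the step are O2, bonded to C3 as drawn on the left, and O4, bonded to C3 as drawn on the right. O4-C3 forms and O2-C3 breaks, so the acetyl group leaves O2 and stands on O4. The product is `COC/[C:5]([C:9](C)=[O:2])=[C:7](/[O:4][C:3](C)=O)C(F)(F)F`. O4-C7 drops to a single bond and C7-C5 rises to a double bond, which leaves C7 bearing the trifluoromethyl group and the acylated oxygen O4. C5-C9 drops to a single bond and C9-O2 rises to a double bond, which makes C9 a ketone carbon bearing its methyl group. The methoxymethyl group stays on C5, and the methyl group and carbonyl oxygen of the acetyl group stay on C3. Reactant and product are isomers, and neither carries a formal charge. Both barriers are electronic energies in the gas phase, counted from the reactant at its lowest located minimum, on geometries from B3LYP-D3(BJ)/def2-SVP. This step's barrier reads 12.5 kcal/mol at B3LYP/def2-SVP and 12.9 kcal/mol at B3LYP-D3(BJ)/def2-SVP, a move by +0.4 kcal/mol. The class's own record, 160 steps computed alike: a median move of -0.1 kcal/mol, eight of ten from -1.7 kcal/mol to +0.3 kcal/mol: this step lies over the upper end of that span. The class's median move, -0.1 kcal/mol, is small: what counts on a next step of this class computed alike is the allowance: the barrier at B3LYP/def2-SVP with the median added came within 1.6 kcal/mol of the barrier at B3LYP-D3(BJ)/def2-SVP in eight of ten or more of these steps. This step's own sum, 12.4 kcal/mol, misses its barrier at B3LYP-D3(BJ)/def2-SVP by 0.5 kcal/mol: within the allowance.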